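`N#C/[CH:7]=[CH:5]/[CH:9]=[CH2:6].O=[N+]([O-])[CH:3]=[CH2:8]`

Let us draw the ring in which the bonds change before anything else. At the saddle point the reacting atoms form a ring of six atoms: C6, C9, C5 and C7 come from the diene `N#C/[CH:7]=[CH:5]/[CH:9]=[CH2:6]`, and C3 and C8 come from the nitroalkene `O=[N+]([O-])[CH:3]=[CH2:8]`. We read the groups off the drawing. The cyano group stands on C7, at one end of the diene, and C6 is the plain methylene end. The nitro group stands on C3, and C8 is the methylene end of the other molecule.

Now the bonds. C6-C8 forms and C7-C3 forms, so the two carbons that bear the groups become neighbours in the product `N#C[C@@H:7]1[CH:5]=[CH:9][CH2:6][CH2:8][C@H:3]1[N+](=O)[O-]`. C9-C5 rises to a double bond. C6-C9 drops to a single bond, C5-C7 drops to a single bond, and C8-C3 drops to a single bond. The whole step on one line is `N#C/[CH:7]=[CH:5]/[CH:9]=[CH2:6].O=[N+]([O-])[CH:3]=[CH2:8]>>N#C[C@@H:7]1[CH:5]=[CH:9][CH2:6][CH2:8][C@H:3]1[N+](=O)[O-]`. The saddle point that was located has the exo shape.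

The saddle point and the minima on both sides of it were optimised at B3LYP-D3(BJ)/def2-SVP in the gas phase, and everything else we write on the board is a single point on those structures. What we want to learn is this: how high is the barrier, and how far does the number differ once the name of the level changes? What does each level give for the energy of the reaction?

One convention for the board: energies are given in electronic energy at B3LYP-D3(BJ)/def2-SVP in the gas phase, unless something else is named, and a barrier is counted from the separated molecules. The calculation gives a 10.2 kcal/mol barrier in electronic energy above the separated molecules at B3LYP-D3(BJ)/def2-SVP in the gas phase.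

We fill the board row by row, one name after another. In the next row we write a 19.3 kcal/mol barrier in electronic energy above the separated molecules at B3LYP/def2-SVP//B3LYP-D3(BJ)/def2-SVP in the gas phase. Below it stands a 14.5 kcal/mol barrier in electronic energy above the separated molecules at B3LYP-D3(BJ)/def2-TZVP//B3LYP-D3(BJ)/def2-SVP in the gas phase. Then we have an 8.5 kcal/mol barrier in electronic energy above the separated molecules at PBE0-D3(BJ)/def2-SVP//B3LYP-D3(BJ)/def2-SVP in the gas phase. The final row holds an 18.5 kcal/mol barrier in electronic energy above the separated molecules at ωB97X-D/def2-TZVP//B3LYP-D3(BJ)/def2-SVP in the gas phase.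

The reaction energies get a column of their own, in the same order of rows. The column begins with a reaction energy of -44.2 kcal/mol in electronic energy between the separate, relaxed molecules of the two sides at B3LYP-D3(BJ)/def2-SVP in the gas phase. Next comes a reaction energy of -35.5 kcal/mol in electronic energy between the separate, relaxed molecules of the two sides at B3LYP/def2-SVP//B3LYP-D3(BJ)/def2-SVP in the gas phase. After that we find a reaction energy of -35.7 kcal/mol in electronic energy between the separate, relaxed molecules of the two sides at B3LYP-D3(BJ)/def2-TZVP//B3LYP-D3(BJ)/def2-SVP in the gas phase. Then the computed value is a reaction energy of -54.5 kcal/mol in electronic energy between the separate, relaxed molecules of the two sides at PBE0-D3(BJ)/def2-SVP//B3LYP-D3(BJ)/def2-SVP in the gas phase. The column closes with a reaction energy of -44.4 kcal/mol in electronic energy between the separate, relaxed molecules of the two sides at ωB97X-D/def2-TZVP//B3LYP-D3(BJ)/def2-SVP in the gas phase.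

Now the shifts of the barrier, row by row as above. Set against B3LYP-D3(BJ)/def2-SVP, B3LYP/def2-SVP//B3LYP-D3(BJ)/def2-SVP raises the barrier, counted from the separated molecules, by 9.1 kcal/mol, both in electronic energy in the gas phase. Set against B3LYP-D3(BJ)/def2-SVP, B3LYP-D3(BJ)/def2-TZVP//B3LYP-D3(BJ)/def2-SVP raises the barrier, counted from the separated molecules, by 4.3 kcal/mol, both in electronic energy in the gas phase. Set against B3LYP-D3(BJ)/def2-SVP, PBE0-D3(BJ)/def2-SVP//B3LYP-D3(BJ)/def2-SVP lowers the barrier, counted from the separated molecules, by 1.8 kcal/mol, both in electronic energy in the gas phase. Set against B3LYP-D3(BJ)/def2-SVP, ωB97X-D/def2-TZVP//B3LYP-D3(BJ)/def2-SVP raises the barrier, counted from the separated molecules, by 8.3 kcal/mol, both in electronic energy in the gas phase.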